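`COC(OC)c1cccc(-[c:2]2[n:4][s:3][c:1](=O)[o:6]2)c1`

How high is the barrier of the step below, and what does its value depend on when the kind of energy and the starting point of the count are varied?

The structure of the reactant comes first. C2 bears a benzene ring, and the meta position of that ring bears a carbon with two methoxy groups. C2 also sits between N4 and O6. C1 carries a carbonyl oxygen and sits between S3 and O6. S3 is joined to N4, which closes a five-membered ring of C2, N4, S3, C1 and O6.

The step as drawn is `COC(OC)c1cccc(-[c:2]2[n:4][s:3][c:1](=O)[o:6]2)c1>>COC(OC)c1cccc([C:2]#[N+:4][S-:3])c1.O=[C:1]=[O:6]`.

The step drawn here, read from left to right, is a loss of carbon dioxide from a 1,3,4-oxathiazol-2-one to a nitrile sulfide.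

Two bonds break, C2-O6 and S3-C1. C1-O6 rises to a double bond, and C2-N4 rises to a triple bond.

The forecaster reasoned that both ring bonds must lengthen at once, and that the pi system must reorganise. The forecaster expected the aryl group to conjugate with the forming triple bond and the dipole. It reasoned that the ring bearing the acetal could donate a little into the forming dipole. The forecaster judged the barrier to be slightly below that of the unsubstituted parent.

The forecaster reasoned that the two strong carbon-oxygen double bonds of carbon dioxide would be a large gain. It reasoned that the lost stabilization of the ring would pay for this gain, and that the high-energy dipole with its weak bond between nitrogen and sulfur would pay as well. The forecaster expected the balance in electronic energy to be uphill, and it thought the aryl group would ease this by delocalizing the dipole.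

Barriers are counted from the reactant at its lowest located minimum; unless something else is named they are given in electronic energy, in the gas phase, at ωB97M-V/def2-TZVP//B3LYP-D3(BJ)/def2-SVP.

The calculation arrives at a barrier in electronic energy above the reactant at its lowest located minimum at ωB97M-V/def2-TZVP//B3LYP-D3(BJ)/def2-SVP in the gas phase that comes to 41.0 kcal/mol.

The blind forecast of 33.0 kcal/mol for the barrier in electronic energy above the reactant at its lowest located minimum at ωB97M-V/def2-TZVP//B3LYP-D3(BJ)/def2-SVP in the gas phase came out 8.0 kcal/mol too low.

Zero-point energy is the vibrational energy that a molecule keeps even at absolute zero. With this term included, the calculation has a barrier in electronic energy with zero-point energy above the reactant at its lowest located minimum at ωB97M-V/def2-TZVP//B3LYP-D3(BJ)/def2-SVP in the gas phase that comes to 38.9 kcal/mol. Enthalpy comes next, as a barrier in enthalpy above the reactant at its lowest located minimum at ωB97M-V/def2-TZVP//B3LYP-D3(BJ)/def2-SVP in the gas phase that comes to 39.4 kcal/mol. The harmonic treatment of free energy brings a barrier in free energy (harmonic, 1 atm) above the reactant at its lowest located minimum at ωB97M-V/def2-TZVP//B3LYP-D3(BJ)/def2-SVP in the gas phase that comes to 37.8 kcal/mol. Handling the low modes gives a barrier in free energy (low modes after Grimme, 1 atm) above the reactant at its lowest located minimum at ωB97M-V/def2-TZVP//B3LYP-D3(BJ)/def2-SVP in the gas phase that comes to 38.2 kcal/mol. The change of standard state appears as a barrier in free energy (harmonic, 1 M) above the reactant at its lowest located minimum at ωB97M-V/def2-TZVP//B3LYP-D3(BJ)/def2-SVP in the gas phase that comes to 37.8 kcal/mol and as a barrier in free energy (low modes after Grimme, 1 M) above the reactant at its lowest located minimum at ωB97M-V/def2-TZVP//B3LYP-D3(BJ)/def2-SVP in the gas phase that comes to 38.2 kcal/mol.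

The count can also begin elsewhere, and this second starting point yields a barrier in electronic energy above the minimum at the reactant end of the path at ωB97M-V/def2-TZVP//B3LYP-D3(BJ)/def2-SVP in the gas phase that comes to 41.0 kcal/mol.

Where does the step lead?

The step leads to a reaction energy in electronic energy between the minima at the two ends of the path at B3LYP-D3(BJ)/def2-SVP in the gas phase that comes to 8.3 kcal/mol. The calculation then gives a reaction energy in electronic energy between the minima at the two ends of the path at ωB97M-V/def2-TZVP//B3LYP-D3(BJ)/def2-SVP in the gas phase that comes to 17.1 kcal/mol. It also reports a reaction energy in electronic energy between the separate, relaxed molecules of the two sides at ωB97M-V/def2-TZVP//B3LYP-D3(BJ)/def2-SVP in the gas phase that comes to 21.6 kcal/mol.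

The blind forecast of 9.0 kcal/mol for the reaction energy in electronic energy between the separate, relaxed molecules of the two sides at ωB97M-V/def2-TZVP//B3LYP-D3(BJ)/def2-SVP in the gas phase came out 12.6 kcal/mol too low.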